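The account starts at the reactant end of the path, before any bond has started to change. There every atom has the neighbours drawn on the left of this reaction: `C[S:6]C.Fc1cc(F)cc([C:1](=[O:8])[O:5][OH:3])c1>>C[S:6](C)=[O:3].Fc1cc(F)cc([C:1]([OH:8])=[O:5])c1`. The step drawn here, read from left to right, is an oxidation of a sulfide or thiophene at sulfur by a peracid.

The left side holds two molecules. Dimethyl sulfide has one sulfur atom, S6, and each of its two bonds goes to a methyl group; no other group sits on the reacting sulfur. The peracid is built around a chain of atoms running from C1 through O5 and O3 to H3. C1 is the carbonyl carbon: it carries a double bond to O8, a single bond to O5 and a single bond to a benzene ring. That ring bears two fluorine atoms, one on each meta position with respect to the ring carbon attached to C1, and its two ortho positions and its para position carry hydrogen. O5 and O3 form the peroxide link, and O3 is the outer oxygen, bonded to O5 and H3 alone.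

The changes can be read from the structures by comparing the two sides atom by atom. Two bonds form and two break. S6-O3 forms, and S6 then bears its two methyl groups and O3, as dimethyl sulfoxide. O3-O5 breaks, which opens the peroxide link. O3-H3 breaks as well, and H3-O8 forms, so H3 passes from the outer peroxide oxygen to the oxygen that was the carbonyl oxygen. Two further bonds change order at C1: O5-C1 rises to a double bond, and C1-O8 drops to a single bond. O8 is thus the hydroxyl oxygen of the product acid, and O5, the inner peroxide oxygen, is its new carbonyl oxygen. C1 keeps the difluorinated ring throughout, and the two fluorine atoms and the two methyl groups are carried through with their bonds as drawn. All six changes belong to this one step.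

Energies are electronic, at B3LYP-D3(BJ)/def2-SVP in the gas phase, counted from the complex of the two partners; how far a bond has come means the share made of its change in Wiberg bond order between the path's two ends. The step has a barrier of 11.4 kcal/mol and a reaction energy of -46.3 kcal/mol. At the saddle point S6-O3 measures 2.18 Å (bond order 0.43), H3-O8 measures 1.71 Å (bond order 0.12), O3-H3 measures 1.00 Å (bond order 0.74) and O3-O5 measures 1.80 Å (bond order 0.53). On the mean the four forming and breaking bonds have come 25% of their way at the saddle point; the 74 steps of its class computed alike show a median of 26%, eight of ten between 22% and 32%: this step lies inside that span. Halved at the median of their reaction energies, -41.7 kcal/mol, these steps show a median of 24% at the saddle points of the more downhill half and of 28% in the other half: in this class the bonds have come less far at the saddle points of the more downhill steps; this step is of the more downhill half. Three classes computed alike, in the order of their median reaction energies, each with that median and with the median of how far the bonds have come at its saddle points: this step's class, 74 steps: -41.7 kcal/mol, 26%; a six-electron ring closure of a dienylketene to a cyclohexa-2,4-dienone, 118 steps: -28.6 kcal/mol, 27%; a loss of dinitrogen from a 2,5-disubstituted tetrazole to a nitrile imine, 215 steps: +18.9 kcal/mol, 68%. A next step of this step's class has 6 points to allow for around the class's median: eight of ten or more of its steps keep within that; less far the more downhill that next step is. A basis as small as def2-SVP describes oxidised sulfur poorly. With the geometries unchanged, a better level, ωB97M-V/def2-TZVP, gives this step a reaction energy of -57.0 kcal/mol. At ωB97M-V/def2-TZVP the median reaction energy for this step's class would be about -52 kcal/mol in place of -41.7 kcal/mol.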